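`C[Si](C)(C)C/[N:5]=[CH:4]/[N:2](C)[C:8](C)=O`

Let us start with the left-hand structure on the board. The acetyl group sits on N2, and N2 also carries a methyl group. N2 is joined to C4, which bears one hydrogen, and C4 is double-bonded to N5. N5 carries the trimethylsilylmethyl group. C8 is the carbonyl carbon of the acetyl group.

We write the whole step out: `C[Si](C)(C)C/[N:5]=[CH:4]/[N:2](C)[C:8](C)=O>>C[Si](C)(C)C[N:5]([C:8](C)=O)/[CH:4]=[N:2]/C`.

As drawn, from left to right, this step is a 1,3-shift of an acyl group between the two nitrogens of an amidine.

Reading the two sides against each other, C8-N5 forms and C8-N2 breaks. In the same step N2-C4 rises to a double bond and C4-N5 drops to a single bond.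

So what do we want to ask? How high is the saddle point between these two structures? How does that height change with the kind of energy we quote? From which point do we begin the count? And where does the step end up?

We need a convention on the board: barriers are counted from the reactant at its lowest located minimum; unless something else is named they are given in electronic energy, in the gas phase, at ωB97M-V/def2-TZVP//B3LYP-D3(BJ)/def2-SVP. We begin with the bare electronic energy, where the calculation finds a barrier in electronic energy above the reactant at its lowest located minimum at ωB97M-V/def2-TZVP//B3LYP-D3(BJ)/def2-SVP in the gas phase that comes to 39.2 kcal/mol.

Zero-point energy comes next, and with it we write down a barrier in electronic energy with zero-point energy above the reactant at its lowest located minimum at ωB97M-V/def2-TZVP//B3LYP-D3(BJ)/def2-SVP in the gas phase that comes to 37.9 kcal/mol.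

The next term is the heat taken up at constant pressure in going from the reactant to the transition state. For this step we note a barrier in enthalpy above the reactant at its lowest located minimum at ωB97M-V/def2-TZVP//B3LYP-D3(BJ)/def2-SVP in the gas phase that comes to 37.5 kcal/mol. We can also put the question to the method behind the geometries: going from electronic energy to enthalpy at B3LYP-D3(BJ)/def2-SVP in the gas phase lowers the barrier, counted from the reactant at its lowest located minimum, by 1.7 kcal/mol.

Free energy is our next line, and there the calculation has a barrier in free energy (harmonic, 1 atm) above the reactant at its lowest located minimum at ωB97M-V/def2-TZVP//B3LYP-D3(BJ)/def2-SVP in the gas phase that comes to 39.3 kcal/mol. With the method behind the geometries, going from electronic energy to free energy (harmonic, 1 atm) at B3LYP-D3(BJ)/def2-SVP in the gas phase moves the barrier, counted from the reactant at its lowest located minimum, by 0.1 kcal/mol, which counts as about the same.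

Then come the low modes: treated after Grimme, they give us a barrier in free energy (low modes after Grimme, 1 atm) above the reactant at its lowest located minimum at ωB97M-V/def2-TZVP//B3LYP-D3(BJ)/def2-SVP in the gas phase that comes to 38.6 kcal/mol.

Now we change the standard state. The harmonic treatment then gives a barrier in free energy (harmonic, 1 M) above the reactant at its lowest located minimum at ωB97M-V/def2-TZVP//B3LYP-D3(BJ)/def2-SVP in the gas phase that comes to 39.3 kcal/mol. With the low modes after Grimme we write a barrier in free energy (low modes after Grimme, 1 M) above the reactant at its lowest located minimum at ωB97M-V/def2-TZVP//B3LYP-D3(BJ)/def2-SVP in the gas phase that comes to 38.6 kcal/mol.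

Each of these lines starts from the reactant at its lowest located minimum. The path itself begins at a minimum of its own, and we can start the count there as well. Counted from that point, the calculation has a barrier in electronic energy above the minimum at the reactant end of the path at ωB97M-V/def2-TZVP//B3LYP-D3(BJ)/def2-SVP in the gas phase that comes to 30.5 kcal/mol.

Where does the step lead?

The step has a reaction energy of -5.8 kcal/mol in electronic energy between the minima at the two ends of the path at ωB97M-V/def2-TZVP//B3LYP-D3(BJ)/def2-SVP in the gas phase.

It also has a reaction energy of -6.3 kcal/mol in electronic energy between the minima at the two ends of the path at B3LYP-D3(BJ)/def2-SVP in the gas phase.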